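A: The step as drawn: `CN(O)C(=O)C[C@H](c1cc(Cl)ccc1OCc1ccccc1)[OH:6].CC(C)[C:7](=O)[n+:5]1ccc(N2CCCC2)cc1.CC(=O)[O-:4]>>CC(C)[C:7](=O)[O:6][C@H](CC(=O)N(C)O)c1cc(Cl)ccc1OCc1ccccc1.CC(=O)[OH:4].c1c[n:5]ccc1N1CCCC1`. O6 is a hydroxyl oxygen carrying H6. Its carbon is a stereocentre that also bears an aryl ring, with a chlorine and a benzyloxy group, and a methylene. That methylene is joined to an amide carbonyl whose nitrogen carries a methyl and a hydroxyl group. C7 is a carbonyl carbon with an isopropyl group on it, bonded to N5, the positively charged nitrogen of a pyridine ring. A pyrrolidine ring stands on the ring carbon opposite N5. O4 is the negatively charged oxygen of the acetate.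

B: Which bonds have to change?

A: O6-C7 forms and C7-N5 breaks. O6-H6 breaks and H6-O4 forms.

B: As drawn, the step is an acyl transfer from an acyl pyridinium ion to an alcohol, with a carboxylate taking the proton. Two atoms are shared here: C7 between O6 and N5, and H6 between O6 and O4. What do the bonds around them look like in the reactant?

A: The bonds that break show C7-N5 measuring 1.48 Å in the path's first minimum and O6-H6 at 1.02 Å at the path's reactant end.

B: And on the other side?

A: The bonds that form show an O6-C7 distance of 1.37 Å at the product end and H6-O4 at 0.98 Å in the path's last minimum.

B: How long are all of them at the transition state?

A: The optimised structure shows lengths of 1.99 Å for O6-C7 and 1.12 Å for H6-O4 and 1.53 Å for C7-N5 and 1.31 Å for O6-H6 in the transition structure. For a second measure, the Wiberg bond orders are those of GFN2-xTB.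

B: What do the values say around C7?

A: This carbon has an O6-C7 bond order of 0.31 in the transition state beside a C7-N5 bond order of 0.82.

B: Which oxygen holds H6?

A: The hydrogen shows an O6-H6 bond order of 0.28 beside an H6-O4 bond order of 0.54.

B: How large is the barrier, then?

A: For the energies, the zero is the minimum at the start of the path, with gas-phase electronic energy; in that minimum the molecules lie together as a single complex. The origin of energies and coordinates is OrbMol v2, which is a neural network potential. The potential approximates ωB97M-V/def2-TZVPD. A small network trained on similar steps at the potential's target DFT level corrected each electronic energy. Computed, the step has a barrier that comes to 5.2 kcal/mol. The start is one located arrangement of the partners, in one conformer, which need not be the lowest.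

B: And where does the step come out?

A: The calculation gives a -13.6 kcal/mol reaction energy, from the first minimum to the last, with the products together as one complex. Zero-point energy is missing from the electronic energies, and a hydrogen moves in this step. The path ends with the pyridine off the carbon, and a shallow adduct in between cannot be ruled out at the reference level.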